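`C=C[C:9]#[N+:7][O-:1].CC(=O)[C:6]1=[CH:8]C(=O)C=CC1=O>>C=C[C:9]1=[N:7][O:1][C@H:8]2C(=O)C=CC(=O)[C@@:6]12C(C)=O`

`C=C[C:9]#[N+:7][O-:1].O=C1C=CC(=O)[CH:8]=[C:6]1Cl>>C=C[C:9]1=[N:7][O:1][C@H:8]2C(=O)C=CC(=O)[C@@:6]12Cl`

The pair shown is made of two reactions of a single class: from left to right as drawn, a 1,3-dipolar cycloaddition of a nitrile oxide to an alkene each time.

Both the acetyl member and the chloro member start from the same nitrile oxide: C9 carries a vinyl group and is tied by a triple bond to N7, and N7 is bonded to O1. As drawn, N7 bears a plus charge and O1 a minus charge. The partner in each reaction is a six-membered ring with two ring carbonyl groups and two carbon-carbon double bonds, one of them C6-C8, and C8 carries a hydrogen.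

On the right-hand side of each reaction stands a single molecule, in which a five-membered ring of C9, N7, O1, C8 and C6 shares the C6-C8 bond with the six-membered ring. This side has two bonds that the left-hand side has not: C9-C6 and O1-C8. No bond is gone outright. C9-N7 drops to a double bond, C6-C8 drops to a single bond, and the formal charges on N7 and O1 are gone.

The one group that is changed is the group on C6: an acetyl group in the acetyl member, a chlorine atom in the chloro member. On both sides of the reaction it stands directly on C6, an atom whose bonds change. On the left-hand side, C6 is a ring carbon of the double bond, next to C8. On the right-hand side, C6 is bonded to C9, C8, a ring carbonyl carbon and that group.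

Lower means more negative or less positive, and a lower member is named only where the two differ by more than 1.0 kcal/mol; the reaction energies compared are electronic ones, for the gas phase; at neither level is a structure relaxed again: reactants and products stand as optimised at B3LYP-D3(BJ)/def2-SVP; either member's reaction energy is a difference between the separate, relaxed molecules of the two sides: right-hand side less left-hand side.

The reaction energies at M06-2X/def2-TZVP are -35.5 kcal/mol (the acetyl member) and -33.2 kcal/mol (the chloro member): the acetyl member is lower in reaction energy by 2.3 kcal/mol.

The acetyl member's reaction energy at ωB97M-V/def2-TZVP amounts to -40.3 kcal/mol, the chloro member's to -38.3 kcal/mol; the difference comes to 2.0 kcal/mol, and the lower value belongs to the acetyl member.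

The chloro member's reaction energy less the acetyl member's equals the energy of an exchange on paper, in which the chloro member's reaction runs forwards and the acetyl member's backwards.

The shifts from M06-2X/def2-TZVP to ωB97M-V/def2-TZVP are -4.8 kcal/mol (the acetyl member) and -5.1 kcal/mol (the chloro member); that takes the difference from +2.3 kcal/mol to +2.0 kcal/mol: a change of 0.3 kcal/mol.

In this class, where 865 pairs of 961 reactions are counted, by size, reaction energies shift by 4.3 kcal/mol in the median and differences change by 0.3 kcal/mol; eight in ten differences change by no more than 0.7 kcal/mol; 595 pairs can be ranked at M06-2X/def2-TZVP, and at ωB97M-V/def2-TZVP the ranking is unchanged in 561, reversed in none and lost, as too close, in 34; this pair is part of that count.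

For one more pair from the class, the difference at M06-2X/def2-TZVP is kept as the estimate at ωB97M-V/def2-TZVP, with 0.7 kcal/mol either way covering eight cases out of ten; the ranking is kept in 561 of 595 ranked pairs; single reaction energies are shifted at least twice as much, 4.3 kcal/mol against 0.3 kcal/mol in the median; what is measured is the change of level, not the error of either level.

The rule, applied to this pair, misses by 0.3 kcal/mol, within the 0.7 kcal/mol allowed; at M06-2X/def2-TZVP as at ωB97M-V/def2-TZVP, the lower reaction energy belongs to the acetyl member.

How often such an estimate holds was counted on some computed cases of the class; for further cases it may hold less often.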